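The groups on the reacting atoms can be read straight from the drawn reaction, `Cc1c(C(=O)/[CH:1]=[CH:6]/c2occc2)sc(NC(=O)c2ccc(cc2)F)n1.[CH:8]1[CH:3]=[CH:5]C[CH:4]=1>>c1(sc(NC(=O)c2ccc(F)cc2)nc1C)C([C@H:1]1[C@@H:6]([C@@H:5]2[CH:3]=[CH:8][C@H:4]1C2)c1ccco1)=O`. In the substrate, C1 and C6 are the two alkene carbons, and each carries one hydrogen. C1 is attached to a carbonyl group. That carbonyl is tied to a five-membered ring containing sulfur and nitrogen, and this ring also carries a methyl group and an amide nitrogen bearing a fluorobenzoyl group. C6 carries a furan ring, joined through the ring carbon next to the oxygen. In the cyclopentadiene, C5, C3, C8 and C4 each carry one hydrogen, and a methylene group links C5 to C4.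

Now compare the two sides as drawn. C6-C5 is a new bond, and C1-C4 is a new bond. C1-C6 falls to a single bond, C5-C3 and C8-C4 each drop to a single bond, and C3-C8 becomes double. In the product, the methylene group bridges C5 and C4.

This is a Diels-Alder reaction. The source of both geometries and energies is OrbMol v2 (a neural network potential). The potential was fitted to ωB97M-V with def2-TZVPD. A small network taught on like steps at the potential's target DFT level corrected geometries and energies alike.

C1 and C6 carry different groups, which raises a plain question: are the new bonds equally long at the transition state? C6-C5 at the transition state, 2.15 Å, is shorter than C1-C4, 2.24 Å. For scale, the calculation yields C6-C5 of length 1.57 Å at the path's end and C1-C4 measuring 1.58 Å at the end of the path.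

Lengths are only part of the picture, and the next questions concern electrons. Here, GFN2-xTB yielded charges and Wiberg bond orders. How far have the bonds changed at the saddle point? The forming bonds carry a C6-C5 bond order of 0.34 at the saddle and a C1-C4 bond order of 0.29. The alkene bond of the substrate shows a C1-C6 bond order of 1.40. In the cyclopentadiene ring, the bonds drawn double show a C5-C3 bond order of 1.43 and a C8-C4 bond order of 1.46, and the bond drawn single between them shows a C3-C8 bond order of 1.41.

Which molecule gives electrons to the other? In the calculation, the cyclopentadiene has given up electron density at the transition state, and the substrate has taken up electron density at the transition state.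

That leaves the energy, which is what a chemist planning this step wants to know.

Gas-phase electronic energy is meant, measured from the separated molecules.

How high is the climb? The computation returns a 13.0 kcal/mol barrier. And how do the two sides of the drawn reaction compare? They differ by a -26.1 kcal/mol reaction energy between the separated, relaxed molecules of both sides. A single starting conformer lies behind the barrier.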